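Drawn structures first. The dipole `CC(C)(C)[N+:3](=[CH2:2])[O-:9]` carries a tert-butyl group on N3, and N3 also holds O9 and the methylene carbon C2. C2 has no substituent, only its two hydrogens. The alkene `CO[CH:8]=[CH2:7]` carries a methoxy group on C8, while C7 is an unsubstituted methylene end. The reacting ends of the dipole are thus a carbon and an oxygen, both attached to the nitrogen with the tert-butyl group, and the two alkene carbons differ by the methoxy group alone.

The fork is which alkene carbon goes to which end. In one pairing C2-C7 and O9-C8 form, as in `CC(C)(C)[N+:3](=[CH2:2])[O-:9].CO[CH:8]=[CH2:7]>>CO[C@@H:8]1[O:9][N:3](C(C)(C)C)[CH2:2][CH2:7]1`, which bonds the methoxy carbon to oxygen in the product `CO[C@H:8]1[CH2:7][CH2:2][N:3](C(C)(C)C)[O:9]1`. In the other pairing C2-C8 and O9-C7 form, as in `CC(C)(C)[N+:3](=[CH2:2])[O-:9].CO[CH:8]=[CH2:7]>>CO[C@@H:8]1[CH2:2][N:3](C(C)(C)C)[O:9][CH2:7]1`, which bonds the methoxy carbon to C2 in `CO[C@H:8]1[CH2:7][O:9][N:3](C(C)(C)C)[CH2:2]1`. Either way the product is a ring of five atoms. C2-N3 drops to a single bond, and C7-C8 drops to a single bond. Each pairing comes in two forms, endo and exo, named by the methoxy group. That gives four paths: the exo substituted carbon at oxygen path, the endo substituted carbon at oxygen path, the exo substituted carbon at carbon path and the endo substituted carbon at carbon path.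

The forecaster reasoned that the methoxy group would raise the alkene's highest occupied orbital and concentrate it on C7. The forecaster thought that C2 would be the electrophilic end of the dipole and O9 the nucleophilic one. The forecaster reasoned that joining C7 to C2 and O9 to C8 would pair the large coefficients. The forecaster judged that the other pairing would be electronically mismatched and would place both of its paths above the two oxygen paths. The forecaster expected that exo would lie below endo within each pairing because the endo arrangement would push the methoxy group toward the tert-butyl group.

The setting, unless another is named: electronic energy, ωB97M-V/def2-TZVP//B3LYP-D3(BJ)/def2-SVP, the gas phase, with a barrier measured from the separated molecules. The blind forecast that the barriers would rise in the order the exo substituted carbon at oxygen path, the endo substituted carbon at oxygen path, the exo substituted carbon at carbon path and the endo substituted carbon at carbon path does not hold: in rising order of the barrier in electronic energy above the separated molecules at ωB97M-V/def2-TZVP//B3LYP-D3(BJ)/def2-SVP in the gas phase: the exo substituted carbon at oxygen path, 11.4 kcal/mol; the endo substituted carbon at oxygen path, 13.7 kcal/mol; the endo substituted carbon at carbon path, 19.1 kcal/mol; the exo substituted carbon at carbon path, 20.7 kcal/mol.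

Staying with the two paths that form C2-C7 and O9-C8, the barrier in electronic energy above the separated molecules at ωB97M-V/def2-TZVP//B3LYP-D3(BJ)/def2-SVP in the gas phase of the exo substituted carbon at oxygen path lies 2.3 kcal/mol below that of the endo substituted carbon at oxygen path. The exo substituted carbon at oxygen path is favoured over the endo substituted carbon at oxygen path, of the paths computed. Across the four paths the calculation gives a range of 9.3 kcal/mol between the lowest and the highest value of the barrier in electronic energy above the separated molecules at ωB97M-V/def2-TZVP//B3LYP-D3(BJ)/def2-SVP in the gas phase in the series.

What do the transition states look like? In each one the reacting atoms form a ring of five atoms. The bond orders are of Wiberg's kind, in the IAO basis, at B3LYP-D3(BJ)/def2-SVP. Starting with the exo substituted carbon at oxygen path, C2-C7 stands at 43% of its change in bond order at the transition state of the exo substituted carbon at oxygen path, and O9-C8 stands at 28% of its change in bond order. The two forming bonds have made 35% of their change in bond order on average. On the endo substituted carbon at oxygen path, C2-C7 stands at 43% of its change in bond order at the transition state of the endo substituted carbon at oxygen path, and O9-C8 stands at 30% of its change in bond order. The two forming bonds have made 37% of their change in bond order on average. The endo substituted carbon at carbon path has its own pair of bonds, C2-C8 and O9-C7: C2-C8 stands at 45% of its change in bond order at the transition state of the endo substituted carbon at carbon path, and O9-C7 stands at 40% of its change in bond order. The two forming bonds have made 43% of their change in bond order on average. The same two bonds come next on the exo substituted carbon at carbon path: C2-C8 stands at 48% of its change in bond order at the transition state of the exo substituted carbon at carbon path, and O9-C7 stands at 42% of its change in bond order. The two forming bonds have made 45% of their change in bond order on average.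

As for position along the path, the transition state of the exo substituted carbon at oxygen path is early, and the transition state of the endo substituted carbon at oxygen path is early. For the two remaining paths, the transition state of the endo substituted carbon at carbon path is central, and the transition state of the exo substituted carbon at carbon path is central. On synchronicity, in rising order of the synchronicity at the transition state: the exo substituted carbon at oxygen path, 0.78, and the endo substituted carbon at oxygen path, 0.82, about the same; the exo substituted carbon at carbon path, 0.93, and the endo substituted carbon at carbon path, 0.94, about the same.

Does the mean share of bond change at the transition state go along with the barrier here?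

Among the four paths, in every pair that differs in both, the lower barrier in electronic energy above the separated molecules at ωB97M-V/def2-TZVP//B3LYP-D3(BJ)/def2-SVP in the gas phase goes with the smaller mean share of their change in bond order that the two forming bonds have made at the transition state; in two further pairs the barrier differs though that share does not.

Now the reaction energies. In rising order of the reaction energy in electronic energy between the separate, relaxed molecules of the two sides at ωB97M-V/def2-TZVP//B3LYP-D3(BJ)/def2-SVP in the gas phase: the endo substituted carbon at oxygen path, -36.2 kcal/mol, and the exo substituted carbon at oxygen path, -36.2 kcal/mol, about the same; the exo substituted carbon at carbon path, -26.9 kcal/mol, and the endo substituted carbon at carbon path, -26.5 kcal/mol, about the same.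

Does the reaction energy go along with the barrier here?

Among the four paths, in every pair that differs in both, the lower barrier in electronic energy above the separated molecules at ωB97M-V/def2-TZVP//B3LYP-D3(BJ)/def2-SVP in the gas phase goes with the lower reaction energy between the separate, relaxed molecules of the two sides; in two further pairs the barrier differs though the reaction energy does not.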